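`CO[C:2]1=[C:8](C(F)(F)F)[CH2:4][N:6]=[N:1][CH2:3]1>>CO[C:2]([C:8](C(F)(F)F)=[CH2:4])=[CH2:3].[N:6]#[N:1]`

`CO[C:2]1=[C:8](Cl)[CH2:4][N:6]=[N:1][CH2:3]1>>CO[C:2]([C:8](Cl)=[CH2:4])=[CH2:3].[N:6]#[N:1]`

Each of the two reactions drawn here, read from left to right, is a retro-Diels-Alder loss of dinitrogen from a 3,6-dihydropyridazine to a diene.

The single change between the two structures is the group on C8: the trifluoromethyl member carries a trifluoromethyl group there, the chloro member a chloro group. Everything else in the two drawings is shared. Each reactant is a six-membered ring of four carbon atoms and two nitrogen atoms, read around as C2, C8, C4, N6, N1 and C3. Its two double bonds are C2-C8 and N1-N6. C2 bears a methoxy group, while C3 and C4 are methylene carbons, each bonded to one nitrogen atom. In both reactions two bonds break, C4-N6 and C3-N1, and this splits the ring into two fragments. C4-C8 rises to a double bond, as does C2-C3; C8-C2 drops to a single bond, and N1-N6 rises to a triple bond. C8, the atom that bears the varied group, belongs to neither breaking bond; it is bonded directly to C4, which loses its bond to N6. One product is dinitrogen, made of N1 and N6. The other is an open-chain diene with the carbon chain C3, C2, C8, C4, which has methylene ends at C3 and C4, the methoxy group on C2 and the varied group on C8.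

One set of geometries, from B3LYP-D3(BJ)/def2-SVP, serves both kinds of energy, and the harmonic frequencies come from there too; every barrier below is computed at B3LYP-D3(BJ)/def2-SVP in the gas phase; two barriers that lie 1.0 kcal/mol or less apart count as too close to call; either member's barrier starts from the reactant at its lowest located minimum; for the free energies every molecule counts as an ideal gas at 1 atm and 298.15 K. For the trifluoromethyl member the barrier in electronic energy is 10.4 kcal/mol, for the chloro member it is 11.3 kcal/mol; the gap, 0.9 kcal/mol, is too close to call. In free energy the barrier is 8.2 kcal/mol for the trifluoromethyl member and 10.0 kcal/mol for the chloro member; between the two lies a gap of 1.8 kcal/mol, the trifluoromethyl member being the lower. Going from electronic energy to free energy, the barrier of the trifluoromethyl member moves by -2.2 kcal/mol, that of the chloro member by -1.3 kcal/mol; with its sign, as the chloro member's barrier less the trifluoromethyl member's, the gap reads +0.9 kcal/mol and then +1.8 kcal/mol: a move of 0.9 kcal/mol. Among 315 counted pairs that 253 reactions of the class form, a barrier's move has a median size of 1.8 kcal/mol, a gap's move one of 0.4 kcal/mol, and eight of ten gaps move by no more than 0.7 kcal/mol; among the 144 pairs with a called gap in electronic energy the order is the same in free energy for 120, the other way round for none and too close to call for 24; this pair is one of those counted. Should a further pair of this class come up, what the gap is in electronic energy serves as the estimate in free energy, and 0.7 kcal/mol is what eight of ten keep within; against a gap's 0.4 kcal/mol, a barrier's own median move is 1.8 kcal/mol: twice as much or more; the 0.7 kcal/mol comes from the spread of the gaps' moves and holds nothing of the error of the harmonic treatment. For this pair the gap's move is 0.9 kcal/mol: beyond the 0.7 kcal/mol of eight in ten; too close to call in electronic energy, the pair's order is called in free energy: the trifluoromethyl member has the lower barrier.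

How often such an estimate holds was counted on some computed cases of the class; for further cases it may hold less often.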